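`[CH:3]#[N+:9][CH2-:8].COC[C:2]#[CH:6]>>COC[C:2]1=[CH:6][CH2:8][N:9]=[CH:3]1`

`[CH:3]#[N+:9][CH2-:8].c1ccc([C:2]#[CH:6])nc1>>c1ccc([C:2]2=[CH:6][CH2:8][N:9]=[CH:3]2)nc1`

The two reactions drawn here belong to one class: read from left to right, each is a 1,3-dipolar cycloaddition of a nitrile ylide to an alkyne.

One group tells the two drawings apart: the alkyne carbon C2 bears a methoxymethyl group in the methoxymethyl member and a 2-pyridyl group in the 2-pyridyl member. The methoxymethyl group is a methylene carbon on C2 that carries an oxygen, and that oxygen carries a methyl. The 2-pyridyl group is a six-membered ring with one nitrogen. It is tied to C2 through the ring carbon next to that nitrogen. Each alkyne ends in C6, which carries a hydrogen and is triply bonded to C2. The ylide is the same molecule in both members: C3, a carbon with one hydrogen, is triply bonded to N9, which bears the positive charge, and N9 is bonded to C8, a methylene carbon that bears the negative charge. Two bonds form: C3-C2 and C8-C6. No bond breaks. C2-C6 drops to a double bond. The changed group sits directly on C2, an atom that gains a bond. Each product is a ring of five atoms, four carbons and one nitrogen, with the group from its alkyne attached to the ring. Going round that ring, C2 is double-bonded to C6, C6 is joined to the methylene C8, C8 to N9, and N9 is double-bonded to C3, which is joined to C2.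

Either member's barrier starts from the separated molecules; the energies in both media rest on the geometries optimised in the gas phase; the numbers compared are electronic energies at B3LYP-D3(BJ)/def2-SVP; gaps of 1.0 kcal/mol or less are left uncalled.

The barriers in the gas phase are 4.7 kcal/mol for the methoxymethyl member and 5.0 kcal/mol for the 2-pyridyl member, a gap of 0.3 kcal/mol: too close to call.

In a conductor-like polarizable continuum model of acetonitrile the calculation gives 6.6 kcal/mol for the methoxymethyl member and 8.1 kcal/mol for the 2-pyridyl member: the methoxymethyl member has the lower barrier, by 1.5 kcal/mol.

Set against the gas phase, the conductor-like model of acetonitrile moves the methoxymethyl member's barrier by +1.9 kcal/mol and the 2-pyridyl member's by +3.1 kcal/mol; the 2-pyridyl member's barrier less the methoxymethyl member's makes a gap of +0.3 kcal/mol before the change and of +1.5 kcal/mol after, a move of 1.2 kcal/mol.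

Over 242 counted pairs, made of 245 reactions of this class, barriers move by 1.8 kcal/mol in the median, gaps by 0.4 kcal/mol, each taken without its sign; in eight of ten pairs the gap moves by 0.8 kcal/mol at most; of the 167 pairs with a called gap in the gas phase the order is the same in the conductor-like model of acetonitrile for 154, the other way round for none and too close to call for 13; the class's count takes in this pair too.

Where a further pair of the class comes in, the gap in the gas phase stands for the gap in the conductor-like model of acetonitrile, give or take 0.8 kcal/mol in eight cases of ten; a barrier by itself moves by 1.8 kcal/mol in the median, at least twice as far as a gap (0.4 kcal/mol); none of these numbers says how accurate the continuum model is.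

This pair's own move of the gap, 1.2 kcal/mol, lies beyond the 0.8 kcal/mol that covers eight cases of ten; the order of the two is too close to call in the gas phase and called in the conductor-like model of acetonitrile, with the methoxymethyl member the lower.

How often such an estimate holds was counted on some computed cases of the class; for further cases it may hold less often.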